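Notes to self on this one. `O=[S:7]1(=O)[CH2:4][CH:6]=[CH:8][C@H:3]1Br` is a five-membered ring with one sulfur in it. That sulfur, S7, carries two oxo groups and is bonded to C3 and C4. C3 bears the bromine, and its other carbon neighbour is C8. C4 is a methylene end, bonded to C6. C6 and C8 share the one carbon-carbon double bond of the ring. The bromine stands right on a reacting atom, then, and the double bond stands one atom away from each of the two carbons bonded to S7.

The products as drawn are `O=[S:7]=O` and `[CH2:4]=[CH:6]/[CH:8]=[CH:3]\Br`. S7 leaves with both its oxygens, and the four carbons stay behind as an open chain with the bromine at one end. Two bonds break, C4-S7 and C3-S7. C4-C6 rises to a double bond, C8-C3 rises to a double bond, and C6-C8 drops to a single bond.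

Now what one would expect from these structures alone. Both carbon-sulfur bonds should break in a single concerted event through one transition state, with no intermediate. The forecaster inferred the height of the barrier from two things: the sulfone could be isolated, and heating would release the diene. The bromine on C3 should lower that barrier, since a halogen there would stabilise the partial radical or cationic character on C3 as its bond to sulfur lengthened. It reasoned that conjugation in the brominated fragment would help as well. The same bromine should make the two bonds unequal. The forecaster judged C3-S7 the weaker and more polarised of the pair. C3-S7 would therefore stretch ahead, and C4-S7 would come along once the diene had largely formed. Two strong sigma bonds would have to stretch before the gain in diene conjugation and free sulfur dioxide came in, so the transition state should be central, roughly midway between the reactant and product geometries.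

Now the path, from the ring end to the products. Some bookkeeping for what follows: energies are given in electronic energy at B3LYP-D3(BJ)/def2-SVP in the gas phase, unless something else is named, and a barrier is counted from the minimum at the reactant end of the path. Likewise for every bond figure below, bond orders are Wiberg bond orders in the IAO basis. The thing to watch is the pair of bonds to S7, each with its length and its bond order, along with the height of the path at each stop. In the calculation, 25% into the stretch of the path in which the bonds change, the electronic energy at B3LYP-D3(BJ)/def2-SVP in the gas phase stands at 14.4 kcal/mol above the minimum at the reactant end of the path; C4-S7 is 2.07 Å long (bond order 0.58), C3-S7 is 2.14 Å long (0.52).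

Next stop: the saddle point. Where on the stretch does it lie? The transition state comes at 48% of the stretch of the path in which the bonds change. Its place between the ends of the path: the blind forecast that the transition state would be central holds: judged by how far the bond changes have come, the transition state is central. How high is that saddle point? The computed climb comes out as a 21.6 kcal/mol barrier in electronic energy above the minimum at the reactant end of the path at B3LYP-D3(BJ)/def2-SVP in the gas phase. Right beside it goes a 36.2 kcal/mol barrier in electronic energy above the minimum at the reactant end of the path at ωB97M-V/def2-TZVP//B3LYP-D3(BJ)/def2-SVP in the gas phase. On the height, the blind forecast of 33.0 kcal/mol for the barrier in electronic energy above the minimum at the reactant end of the path at B3LYP-D3(BJ)/def2-SVP in the gas phase lies 11.4 kcal/mol over the calculated value.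

Back to the pair of bonds. Do C3-S7 and C4-S7 change one after the other, or do they go together? Look at where each bond reaches its midpoint along the stretch. C3-S7 is half changed at 44% of the stretch of the path in which the bonds change, and C4-S7 is half changed at 46% of that stretch. At the transition state, C3-S7 and C4-S7 are about equally far along. Then the sequence: the blind forecast that C3-S7 would change before C4-S7 along the path does not hold: along the path C3-S7 and C4-S7 change together. The forecast that the path would run in one stage holds: along the path the bonds change in one stage.

Now to the product end of the stretch, and what remains of the two bonds to S7. 99% into the stretch of the path in which the bonds change, the electronic energy at B3LYP-D3(BJ)/def2-SVP in the gas phase stands at 7.5 kcal/mol above the minimum at the reactant end of the path; C4-S7 is 2.81 Å long (bond order 0.06), C3-S7 is 2.89 Å long (0.04).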